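On seeing `[nH:7]1cccc[c:3]1=[O:1].CC(C)(C)O[C@:11](Oc1ccccc1)([N@@H+:10](Cc1ccccc1)Cc1nnc(-c2ccccc2-c2ccccc2)s1)[O-:4]>>[C@:11]([N:10](Cc1sc(-c2ccccc2-c2ccccc2)nn1)Cc1ccccc1)([OH:4])(OC(C)(C)C)Oc1ccccc1.[n:7]1[c:3]([OH:1])cccc1`, the forecaster thought that the pyridone should span two charged sites on one carbon. As drawn, C11 carries the negatively charged oxygen O4 and the protonated nitrogen N10, together with a tert-butoxy group and a phenoxy group. The pyridone brings H7 on its ring nitrogen N7 and the carbonyl oxygen O1. Two bonds form, O4-H7 and H10-O1, and two break, N10-H10 and N7-H7. In the products the former H7 sits on O4, the former H10 sits on O1, and N7 carries no hydrogen.

The forecaster judged the charged reactant to be a very high-energy species. It reasoned that the bare oxide should be an extremely strong base and the adjacent ammonium a good acid. The forecaster expected that neutralising these charges should release a great deal of energy. The forecaster thought that turning the pyridone into its less favoured tautomer should offset only part of that release. The forecaster inferred the height of the barrier from this expected release of energy.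

For the geometry of the saddle point, the forecaster pictured two unequal proton transfers. The forecaster reasoned that O4, as the driving force, should pull H7 ahead of the other proton. N7-H7 was expected to be clearly stretched at the transition state, with H7 approaching O4. The transfer of H10 was expected to wait for negative charge to build on the pyridone and make O1 basic enough. The forecaster expected N10-H10 to be stretched less, somewhat beyond a normal ammonium bond.

The drawing shows a proton relay through 2-pyridone that turns a zwitterionic tetrahedral adduct into the neutral one.

The structures and energies were computed with the neural network potential OrbMol v2.

The measure is gas-phase electronic energy, from the minimum on the reactant side, if nothing else is said; at the start of the path the molecules lie together as a single complex.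

For this step the calculation finds a 7.0 kcal/mol barrier. The path started from a single initial conformer.

The blind guess of 3.0 kcal/mol for the barrier lay 4.0 kcal/mol too low.

The step as a whole carries a reaction energy of 0.0 kcal/mol, from start to end of the path, the products lying together as one complex. At this level, from complex to complex, the forecaster's guess of a net release of energy did not hold.

Now the geometry, beginning with H7.

GFN2-xTB provided the Wiberg bond orders.

On the side of the pyridone nitrogen, the optimised structures have N7-H7 of length 1.04 Å at the start of the path and N7-H7 measuring 1.41 Å at the transition state.

The guess of 1.35 Å for N7-H7 ended up 0.06 Å too short.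

On the receiving side of the same proton, the saddle point has an O4-H7 separation of 1.11 Å at the saddle point, beside an O4-H7 distance of 0.99 Å at the product end of the path.

Its two contacts with H7 appear in the bond orders as a bond order of 0.30 for N7-H7 at the saddle point and a bond order of 0.56 for O4-H7.

The two carbon-oxygen bonds of the relay stand at a bond order of 1.36 for O1-C3 and a bond order of 1.12 for C11-O4.

Turning to H10, the computed structures have H10-O1 of length 1.41 Å at the saddle point and H10-O1 measuring 1.00 Å in the path's last minimum.

O4-H7 in the transition structure, 1.11 Å, is shorter than H10-O1, 1.41 Å.

The bond orders around this proton are a bond order of 0.25 for H10-O1 at the transition state and a bond order of 0.64 for N10-H10.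

The remaining bond, on the protonated nitrogen, shows an N10-H10 separation of 1.05 Å at the path's reactant end and N10-H10 measuring 1.13 Å at the saddle point.

The guess of 1.12 Å for N10-H10 was 0.01 Å too short. The potential imitates ωB97M-V/def2-TZVPD. A correction fitted to DFT on like steps lowered the energy of the saddle point by three tenths of a kcal/mol.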